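Here is the reaction as drawn, and you start from the groups around its reacting atoms: `FC(F)(F)[C:6]1=[C:7](c2ccccc2)[O:2][C:8](=[O:9])[C:3]1=[O:1]>>[O+:9]#[C-:8].FC(F)(F)[C:6]([C:7](c1ccccc1)=[O:2])=[C:3]=[O:1]`. As drawn, from left to right, this step is a loss of carbon monoxide from a furan-2,3-dione to an alpha-oxoketene. What do you see on the left? You have a five-membered ring made of C3, C6, C7, O2 and C8. C6 carries the trifluoromethyl group, C7 carries the phenyl group, and C6-C7 is the carbon-carbon double bond of the ring. C3 and C8 are neighbouring carbonyl carbons, with O1 on C3 and O9 on C8. O2 is the ring oxygen, bonded to C7 and C8. Which bonds break? Two of them, O2-C8 and C8-C3, and both belong to C8. That carbon comes out of the ring with O9 attached. What do these two atoms become? They become carbon monoxide, drawn with a negative formal charge on C8 and a positive one on O9, and C8-O9 rises to a triple bond. What remains of the ring? You now have an open chain. O2 is bonded to C7 alone, and O2-C7 rises to a double bond, giving a ketone carbon at C7. C6-C7 drops to a single bond. C3-C6 rises to a double bond, and C3 is the middle carbon of the ketene, doubly bonded to C6 and to O1. Barriers are told in electronic energy, at B3LYP-D3(BJ)/def2-SVP; no structure was relaxed in a solvent model: each such model acts on the gas-phase geometries as they are; barriers are heights above the reactant at its lowest located minimum. The barrier of this step is 32.1 kcal/mol in the gas phase, 33.9 kcal/mol in a conductor-like polarizable continuum model of toluene, a shift of +1.8 kcal/mol with the change of medium. In the class as counted, 368 steps, the median shift of the barrier is +1.7 kcal/mol; eight of ten lie between +0.9 kcal/mol and +2.0 kcal/mol; this step belongs to those counted and lies within that span. If a further step of this class is in question, the class's rule gives that step's barrier in the conductor-like model of toluene as the one in the gas phase plus 1.7 kcal/mol, the margin being 0.8 kcal/mol, the farthest that the span runs from its median; what the margin covers is the shift's spread among the counted steps, not a model's error. Worked through for this step, 32.1 kcal/mol plus 1.7 kcal/mol equals 33.8 kcal/mol; the calculation in the conductor-like model of toluene gives 33.9 kcal/mol; the two lie 0.1 kcal/mol apart, inside the margin; without the 1.7 kcal/mol of the rule the gap is 1.8 kcal/mol.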